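The forecaster pictured the step as a group transfer in which the carbon-hydrogen bond of methane would add to the two outer positions of a four-carbon conjugated unit. The two reactants are `C=[C:3]=[C:5](O)[C:8](N)=[CH2:9]` and `[CH4:7]`. The product is `C=[C:3](/[C:5](O)=[C:8](/N)[CH3:9])[CH3:7]`. In the reactant, C3 is the central carbon of an allene unit, C5 bears the hydroxyl group, C8 bears the amino group, and C9 is a terminal methylene carbon. In the product, the methyl carbon C7 is bonded to C3 and the hydrogen H7 to C9. Between the two drawings, C7-C3 forms, C9-H7 forms, and C7-H7 breaks. C5-C3 drops to a single bond, C5-C8 rises to a double bond, and C9-C8 drops to a single bond. The reacting atoms C3, C5, C8, C9, H7 and C7 form a ring of six atoms at the transition state.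

On the barrier, the forecaster reasoned that the hydroxyl and amino groups would help the product and would do little for the saddle point. It reasoned that the carbon-hydrogen bond of methane would have to be broken with no stabilising neighbour on the methyl carbon. The forecaster mistakenly thought that C3 and C9 would be only weakly polarised by the oxygen and nitrogen, which it took to be remote; in fact C3 and C9 are the β carbons of an enol and an enamine, markedly polarised by these directly conjugated donors. The forecaster held that a thermal addition of a saturated carbon-hydrogen bond to a diene should be among the costliest events of its kind, so that a high barrier was expected in spite of a product judged clearly more stable than the reactants.

On the look of the transition state, the forecaster argued that a step releasing energy should have a saddle point that is neither early nor late, and it guessed a central one. The hydrogen transfer was expected to be somewhat further advanced than the carbon-carbon bond formation. The new bond to hydrogen should therefore be stretched but recognisable, while the forecaster expected the carbon-carbon contact to be still long.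

The geometry comes next. At the saddle point the calculation gives 1.30 Å for C9-H7 and 2.43 Å for C7-C3 and 1.52 Å for C7-H7 at the transition state. For what follows on the bonds, charges are IAO charges and bond orders are Wiberg bond orders in the IAO basis, at B3LYP-D3(BJ)/def2-SVP on the data set's geometries. The two bonds to the transferred hydrogen appear as C9-H7 with a bond order of 0.55 at the transition state and C7-H7 with a bond order of 0.37, and the carbon-carbon contact as C7-C3 with a bond order of 0.32. On how far each has come: C9-H7 has made 58% of its change in bond order, and C7-H7 has made 62% of its change in bond order. For the heavy-atom bond, C7-C3 has made 32% of its change in bond order. Set side by side, at the transition state, C9-H7 is further along than C7-C3, and at the transition state, C7-H7 and C9-H7 are about equally far along. Within the carbon chain the calculation gives C5-C3 with a bond order of 1.48 at the transition state, C5-C8 with a bond order of 1.26 and C9-C8 with a bond order of 1.25. As an overall figure, on average the three forming and breaking bonds stand at 51% of their change in bond order.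

The question of height remains. For the energies, barriers are counted from the separate reactants, each as the data set optimised it on its own; unless something else is named they are given in electronic energy, in the gas phase, at B3LYP-D3/TZVP. The energies are the RGD1 data set's own, at B3LYP-D3/TZVP; the set assigned the saddle point to this reaction with a trained classifier and reports no path followed from it at a DFT level; bond orders and charges are ours, at B3LYP-D3(BJ)/def2-SVP on the data set's geometries. The calculation gives a barrier of 53.2 kcal/mol in electronic energy at B3LYP-D3/TZVP in the gas phase (above the separate reactants, each as the data set optimised it on its own). The balance between the two sides is a reaction energy of -32.2 kcal/mol in electronic energy at B3LYP-D3/TZVP in the gas phase (between the molecules of the two sides, each as the data set optimised it on its own). For the back reaction the calculation gives a reverse barrier of 85.4 kcal/mol in electronic energy at B3LYP-D3/TZVP in the gas phase (above the product as the data set optimised it on its own).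

The verdicts are taken one item at a time. On the barrier: the blind forecast of 50.0 kcal/mol for the barrier in electronic energy at B3LYP-D3/TZVP in the gas phase (above the separate reactants, each as the data set optimised it on its own) came out 3.2 kcal/mol too low. On the position of the saddle point: the blind forecast that the transition state would be central holds: the saddle point is central. On the bond to hydrogen: the blind forecast of 1.45 Å for C9-H7 at the transition state came out 0.15 Å too long, which counts as a hit. On the carbon-carbon bond: the forecast of 2.20 Å for C7-C3 came out 0.23 Å too short.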